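`C1CC([C:6]([C:2]2=[C:4]([CH3:7])CCC2)=[O:3])C1>>C1CC(/[C:6](=[C:2]2\CCC[C:4]2=[CH2:7])[OH:3])C1`

`Fc1cccc([C:6]([C:2]2=[C:4]([CH3:7])CCC2)=[O:3])c1>>Fc1cccc(/[C:6](=[C:2]2\CCC[C:4]2=[CH2:7])[OH:3])c1`

As drawn, from left to right, either reaction is a [1,5] sigmatropic shift of hydrogen from a methyl group, cis to the carbonyl group, to the oxygen of an enone or enal, giving a dienol.

The single change between the two structures is the group on C6: a saturated four-membered carbon ring in the cyclobutyl member, a benzene ring bearing one fluorine atom in the 3-fluorophenyl member. Each reactant is a ketone whose second substituent is a five-membered carbon ring holding one double bond. In that ring, C2 carries the carbonyl carbon C6, and C4, its partner in the ring double bond, carries the methyl carbon C7. The reacting atoms are the same in both members: H7, a methyl hydrogen, passes from C7 to the carbonyl oxygen O3, the H7-C7 bond breaks and the H7-O3 bond forms. Along the chain between these two ends, C7-C4 rises to a double bond, C2-C6 rises to a double bond, C4-C2 drops to a single bond and C6-O3 drops to a single bond. The changed group is bonded directly to C6, which stands next to O3, the atom that receives H7. No bond inside the group forms or breaks. Each product is a dienol: O3 bears the former H7 as a hydroxyl group on C6, C6 is double-bonded to the ring atom C2, and C4 carries C7 as an exocyclic methylene group.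

No structure is optimised anew for the other kind of energy: geometries and harmonic frequencies are those of B3LYP-D3(BJ)/def2-SVP; the level B3LYP-D3(BJ)/def2-SVP and the gas phase apply to every barrier here; either member's barrier starts from the reactant at its lowest located minimum; two barriers that lie 1.0 kcal/mol or less apart count as too close to call; 298.15 K and 1 atm, ideal gas, are the conditions of the free energies.

In electronic energy, the cyclobutyl member has a barrier of 29.4 kcal/mol and the 3-fluorophenyl member one of 28.1 kcal/mol; between the two lies a gap of 1.3 kcal/mol, the 3-fluorophenyl member being the lower.

In free energy the barrier is 28.0 kcal/mol for the cyclobutyl member and 26.3 kcal/mol for the 3-fluorophenyl member; the 3-fluorophenyl member's is the lower by 1.7 kcal/mol.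

Going from electronic energy to free energy, the barrier of the cyclobutyl member moves by -1.4 kcal/mol, that of the 3-fluorophenyl member by -1.8 kcal/mol; the gap between the two, counted as the 3-fluorophenyl member's barrier less the cyclobutyl member's, changes from -1.3 kcal/mol to -1.7 kcal/mol, by 0.4 kcal/mol.

With 148 pairs of 120 reactions of this class counted, a gap moves by 0.2 kcal/mol in the median where a barrier moves by 1.6 kcal/mol (sizes alone), and by 0.4 kcal/mol or less in eight pairs of ten; of the 54 pairs with a called gap in electronic energy the order is the same in free energy for 45, the other way round for none and too close to call for 9; this pair is one of those counted.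

For a further pair of this class, what the gap is in electronic energy serves as the estimate in free energy, and eight of ten stay within 0.4 kcal/mol of that; a single barrier is another matter: its median move, 1.6 kcal/mol, is at least twice the gap's, 0.2 kcal/mol; how true the harmonic treatment is lies outside these numbers.

The gap of this pair moves by 0.4 kcal/mol, which lies within the 0.4 kcal/mol that covers eight cases of ten; the 3-fluorophenyl member has the lower barrier in electronic energy and in free energy alike: the order holds.

How often such an estimate holds was counted on some computed cases of the class; for further cases it may hold less often.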